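`CC/[C:1](=[CH:9]/[O:3][C:6](C)=O)[C:4](C)=[O:5]`

O5-C6 has to form and O3-C6 has to break in `CC/[C:1](=[CH:9]/[O:3][C:6](C)=O)[C:4](C)=[O:5]>>CC/[C:1]([CH:9]=[O:3])=[C:4](\C)[O:5][C:6](C)=O`. Let us read the left side slowly. C6 is the carbonyl carbon of the acetyl group, and O3 ties it to C9, the alkene carbon that carries one hydrogen. C1, the other end of that alkene, bears an ethyl group and C4, and C4 is a ketone carbon with a methyl group and O5 on it. The acetyl group has to travel from O3 to O5.

As drawn, from left to right, this step is a 1,5-shift of an acyl group between the two oxygens of an enol ester of a 1,3-dicarbonyl compound.

The chain between the two oxygens has to change with it, and the drawing tells us how. C9-O3 rises to a double bond. C1-C9 drops to a single bond. C4-C1 rises to a double bond. O5-C4 drops to a single bond. On the right, O3 is the aldehyde oxygen on C9, and O5 carries the acetyl group.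

We locate the saddle point and the minima on both sides at B3LYP-D3(BJ)/def2-SVP, and every other level here is a single point on those structures. How high is that saddle point above the reactant? And how much does the figure differ from level to level?

What follows is electronic energy at B3LYP-D3(BJ)/def2-SVP in the gas phase wherever nothing else is named, with each barrier counted from the reactant at its lowest located minimum.

We start with the shifts. One of the other levels keeps the functional and changes the basis set. Going from B3LYP-D3(BJ)/def2-SVP to B3LYP-D3(BJ)/def2-TZVP//B3LYP-D3(BJ)/def2-SVP, in electronic energy in the gas phase, moves the barrier, counted from the reactant at its lowest located minimum, by 0.2 kcal/mol, which counts as about the same. The other one changes functional and basis set at once. Going from B3LYP-D3(BJ)/def2-SVP to M06-2X/6-31G(d)//B3LYP-D3(BJ)/def2-SVP, in electronic energy in the gas phase, raises the barrier, counted from the reactant at its lowest located minimum, by 4.3 kcal/mol.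

Now we write up the barriers themselves, in the same order of levels, with the geometry's own level at the head of the line. One set of structures, the saddle point and the minima on both sides as optimised at B3LYP-D3(BJ)/def2-SVP, gives a barrier in electronic energy above the reactant at its lowest located minimum in the gas phase of 17.6 kcal/mol at B3LYP-D3(BJ)/def2-SVP, 17.8 kcal/mol at B3LYP-D3(BJ)/def2-TZVP and 21.9 kcal/mol at M06-2X/6-31G(d).

That leaves the two ends of the path, the reactant and the product. What separates one minimum from the other? For this pair the calculation has a reaction energy between the reactant and the product, each at its lowest located minimum, in electronic energy at B3LYP-D3(BJ)/def2-SVP in the gas phase that comes to 4.5 kcal/mol. On the same minima we write a reaction energy between the reactant and the product, each at its lowest located minimum, in electronic energy at B3LYP-D3(BJ)/def2-TZVP//B3LYP-D3(BJ)/def2-SVP in the gas phase that comes to 4.7 kcal/mol. The third line on the board carries a reaction energy between the reactant and the product, each at its lowest located minimum, in electronic energy at M06-2X/6-31G(d)//B3LYP-D3(BJ)/def2-SVP in the gas phase that comes to 4.9 kcal/mol.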